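The forecaster thought first of a methyl group that must change its seat within one molecule. In the reactant `C[C:3](C)=[C:1](O)[NH:7][CH2:2][CH3:8]` the methyl carbon C8 is the end of the ethyl group on N7, bonded to C2. In the product `C[C:3](C)(/[C:1](O)=[NH+:7]\[CH2-:2])[CH3:8]` it stands on C3, which now carries only carbon neighbours, and C2 is drawn with a negative formal charge beside a positively charged N7. So C2-C8 breaks and C8-C3 forms, and the reacting atoms C8, C2, N7, C1 and C3 close a ring of five atoms at the saddle point.

What would one have to know to name a barrier from this alone? The forecaster reasoned that the product should lie above the reactant in energy because a neutral molecule would be traded for a charge-separated one. It reasoned that such an alkyl shift across a short tether would have no easy route. It also thought that the receiving carbon would be costly to make quaternary. On both counts the forecaster expected a very high barrier. From the energy cost of the step the forecaster inferred that the transition state would look like the product. The breaking bond was expected to be stretched well past a normal bond, and the forming bond was expected to be the closer contact of the two but still incomplete.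

Now the calculation. How is the path built? The calculation finds that the path runs in one stage. Where does the methyl carbon stand at the saddle point? The bond to be given up starts from a C2-C8 distance of 1.53 Å at the reactant end of the path, and the bond to be made ends at a C8-C3 distance of 1.55 Å at the product end of the path. Between these limits the calculation gives 2.20 Å for C8-C3 and 2.40 Å for C2-C8 at the transition state.

Distances say where the atoms are; what is left of the bonding between them? A convention is needed for that: bond orders are Wiberg bond orders in the IAO basis and charges are IAO charges, at B3LYP-D3(BJ)/def2-SVP. The calculation gives a C8-C3 bond order of 0.47 at the transition state and a C2-C8 bond order of 0.43. As a measure of the position on the path, on average the two forming and breaking bonds stand at 53% of their change in bond order. What of the charge that the drawn product places on C2? The calculation gives -0.11 e on C2 at the reactant end of the path and -0.29 e on C2 at the transition state.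

How high is the climb? The convention for the energies comes before the value: barriers are counted from the minimum at the reactant end of the path; unless something else is named they are given in electronic energy, in the gas phase, at ωB97M-V/def2-TZVP//B3LYP-D3(BJ)/def2-SVP. The calculation gives a barrier of 88.5 kcal/mol in electronic energy above the minimum at the reactant end of the path at ωB97M-V/def2-TZVP//B3LYP-D3(BJ)/def2-SVP in the gas phase. For the step as a whole it gives a reaction energy of 41.7 kcal/mol in electronic energy between the minima at the two ends of the path at ωB97M-V/def2-TZVP//B3LYP-D3(BJ)/def2-SVP in the gas phase.

The verdicts remain, item by item. On the forming bond: the blind forecast of 2.15 Å for C8-C3 at the transition state came out 0.05 Å too short, which counts as a hit. On the breaking bond: the forecast of 2.30 Å for C2-C8 came out 0.10 Å too short, which counts as a hit. On the position of the saddle point: the blind forecast that the transition state would be late does not hold: the transition state is central. On the barrier: the blind forecast of 78.0 kcal/mol for the barrier in electronic energy above the minimum at the reactant end of the path at ωB97M-V/def2-TZVP//B3LYP-D3(BJ)/def2-SVP in the gas phase came out 10.5 kcal/mol too low.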